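In `N[CH:5](O)[O:6][CH:8]=O` the carbon C5 carries four different neighbours: an amino group, a hydroxyl group, the hydrogen H5 and the oxygen O6. That oxygen links C5 to the formyl carbon C8, which bears its own hydrogen and a doubly bonded oxygen. The products are `NC(=O)O` and `C=O`.

Which bonds must change to get there? C5-H5 breaks and C8-O6 breaks, while C8-H5 forms. The link C5-O6 rises to a double bond. The reacting atoms C5, H5, C8 and O6 make up a ring of four atoms at the transition state.

What would one expect from the structures alone? A forecaster who saw no number reasoned that a four-membered ring should make the passage of H5 between the two carbons costly. It thought that the amino and hydroxyl groups would support positive character growing on C5 as H5 departs. It also thought that the formyl oxygen would take up negative charge, so that the barrier should be eased by both effects. The forecaster reasoned that the departure of H5 would drive the events, so that C5-H5 should change before C8-O6. The forecaster pictured no hidden intermediate and expected a single passage. The transition state should then lie near the middle of the path, with H5 expected to be shared between the two carbons.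

Before any value, two conventions are needed. Here energies are given in electronic energy at B3LYP-D3(BJ)/def2-SVP in the gas phase, unless something else is named, and a barrier is counted from the minimum at the reactant end of the path. As for the electronic measures, the bond orders are of Wiberg's kind, in the IAO basis and the charges are IAO charges.

Where do the atoms stand at the beginning of the stretch? The things to look at are the distance from H5 to C8 and the two bonds that are to break. In the calculation, 2% into the stretch of the path in which the bonds change, the electronic energy at B3LYP-D3(BJ)/def2-SVP in the gas phase stands at 22.1 kcal/mol above the minimum at the reactant end of the path; C8-H5 is 2.10 Å long (bond order 0.01), C5-H5 is 1.12 Å long (0.89), C8-O6 is 1.36 Å long (1.01).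

How high is the top? The path's own summit corresponds to a barrier of 54.6 kcal/mol in electronic energy above the minimum at the reactant end of the path at B3LYP-D3(BJ)/def2-SVP in the gas phase. A single-point energy on the same geometry yields a barrier of 56.6 kcal/mol in electronic energy above the minimum at the reactant end of the path at ωB97M-V/def2-TZVP//B3LYP-D3(BJ)/def2-SVP in the gas phase. On the height, the blind forecast of 38.0 kcal/mol for the barrier in electronic energy above the minimum at the reactant end of the path at B3LYP-D3(BJ)/def2-SVP in the gas phase lies 16.6 kcal/mol under the calculated value.

Where on the path does that summit lie? The transition state comes at 45% of the stretch of the path in which the bonds change. The blind forecast that the transition state would be central holds: judged by how far the bond changes have come, the transition state is central.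

What does the ring look like just past the summit? The hydrogen H5 is again the atom to watch, now between its two carbon partners, along with the ester link from C8 to O6. The computed path shows that 49% into the stretch of the path in which the bonds change, the electronic energy at B3LYP-D3(BJ)/def2-SVP in the gas phase stands at 53.3 kcal/mol above the minimum at the reactant end of the path; C8-H5 is 1.32 Å long (bond order 0.56), C5-H5 is 1.58 Å long (0.25), C8-O6 is 1.55 Å long (0.67).

How do the two bonds to H5 relate to each other? Followed over the whole stretch, along the path C5-H5 and C8-H5 change together.

And the ester link? For its own progress, C8-O6 reaches half of its change at 57% of the stretch of the path in which the bonds change. Now the sequence: the blind forecast that C5-H5 would change before C8-O6 along the path has the numbers leaning in its favour: they put C5-H5 ahead, though not by enough on every measure for a firm call.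

Is there any pause on the way? Concerning the number of stages, the forecast that the path would run in one stage holds: along the path the bonds change in one stage.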